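The bonds that have to be made and broken are read from the reaction as drawn: `CO/[CH:6]=[CH:5]/CCC/[CH:3]=[CH:1]/[C:8](C(F)(F)F)=[CH2:7]>>CO[C@@H:6]1[CH2:7][C:8](C(F)(F)F)=[CH:1][C@@H:3]2CCC[C@H:5]21`. As drawn, from left to right, this step is an intramolecular Diels-Alder reaction. The reactant is a single open chain that holds both reacting units. One unit is the diene C3, C1, C8, C7, with the double bonds C1-C3 and C7-C8 joined through the single bond C8-C1. Its terminus C7 is a methylene end with two hydrogens, C8 bears the trifluoromethyl group, and C1 and C3 bear one hydrogen each. The other unit is the C6-C5 double bond of an enol ether: C6 bears the methoxy group and one hydrogen, and C5 bears one hydrogen. A tether of three methylene groups links C5 to C3. As drawn, the methoxy group and the tether stand trans across C6-C5, and the tether and C8 stand trans across C1-C3. Two new bonds form, C7-C6 and C3-C5, and no bond breaks outright. C8-C1 rises to a double bond, and C7-C8, C1-C3 and C6-C5 each drop to a single bond. The product is bicyclic, with two new rings sharing the C3-C5 bond: a six-membered carbocycle through C6, C7, C8, C1, C3 and C5, and a five-membered ring made of C3, C5 and the three tether carbons. C7 is now a ring methylene, and the trifluoromethyl group stands on the new alkene carbon C8. C6, C3 and C5 are stereocentres as drawn, each with one hydrogen, and C6 retains the methoxy group. In this class one molecule passes through the saddle point; level, geometries and harmonic frequencies: B3LYP-D3(BJ)/def2-SVP, gas phase; both barriers count from the reactant at its lowest located minimum. The energy that vibrations keep at absolute zero, the zero-point energy, differs between starting point and saddle point: that difference is added. In electronic energy 25.9 kcal/mol, with zero-point energy 26.5 kcal/mol: this reaction's correction comes to +0.6 kcal/mol. In the 338 reactions counted for this class the median correction is +0.8 kcal/mol, four in five from +0.4 kcal/mol to +1.1 kcal/mol. Among these reactions a correction of +0.8 kcal/mol brought the electronic barrier to the one with zero-point energy, within a margin of 0.4 kcal/mol, in at least four cases in five. This reaction's own sum, 26.7 kcal/mol, misses the computed 26.5 kcal/mol by 0.2 kcal/mol: inside the margin.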